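In `C[C@@H:3]1[C:6](=O)[CH:2]=[C:5]1C(F)(F)F>>C/[CH:3]=[C:5](/C(F)(F)F)[CH:2]=[C:6]=O`, C3 carries a methyl group and one hydrogen, and it is the stereocentre of the reactant. Its neighbour C5 carries the trifluoromethyl group. C6 is the carbonyl carbon, and C2, which bears one hydrogen, stands between C6 and C5 with a double bond to C5. The reactant is a ketone with a four-membered ring, and that ring holds one carbon-carbon double bond. C3 is joined in the ring to C6 and to C5, so the carbonyl carbon and the carbon with the trifluoromethyl group are both attached directly to the stereocentre. One bond is lost in this step: C6-C3 breaks and the ring opens to a chain. C5-C3 rises to a double bond, drawn with the methyl group and the trifluoromethyl group on opposite sides of it, C2-C5 drops to a single bond, and C6-C2 rises to a double bond. C6 now bears just C2 and its oxygen, each by a double bond, a ketene end on the chain, and C3 is a double-bond carbon bearing the methyl group and one hydrogen.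

Of this reaction's class 40 reactions are computed by us and summarised on a card (the numbers of one class's reactions, counted together); each is, as drawn, an electrocyclic ring opening of a cyclobutenone to a vinylketene; without exception they start from a 4-methylcyclobutenone with a group at position 3; where a reaction has more than one path, the card counts the one that forms the new stereogenic double bond in the (E) form. Electronic energies throughout, at ωB97M-V/def2-TZVP//B3LYP-D3(BJ)/def2-SVP in the gas phase; barriers are measured from the minimum at the reactant end of the path. From 28.8 kcal/mol to 32.1 kcal/mol run the middle eight tenths of the card's barriers; the median of all is 31.4 kcal/mol. Tried on its own members, each left out in turn, the median of the others misses the calculated barrier by 1.0 kcal/mol on the mean; 78% of these estimates lie within two kcal/mol. The estimate for this reaction is 31.4 kcal/mol: the median of the members beside it. This reaction's own calculation finds a barrier of 32.0 kcal/mol. Held against the range that eight in ten of the card's barriers fill, this barrier lies at its upper edge, within 0.1 kcal/mol of that end. The estimate stands 0.6 kcal/mol too low, which is smaller than the 1.0 kcal/mol that the card errs by on the mean. At the saddle point, eight of ten of the card's reactions show C6-C3 at 2.09 Å to 2.14 Å; estimate 2.11 Å, calculation 2.10 Å.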